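I start with the bonds, and I read them off `CN(C)/[CH:5]=[CH:7]/[CH:9]=[CH2:8].CO/[CH:2]=[CH:4]/C#N>>CO[C@H:2]1[C@H:5](N(C)C)[CH:7]=[CH:9][CH2:8][C@@H:4]1C#N`. C8-C4 forms. C5-C2 forms. C4-C2 drops to a single bond. C7-C5 drops to a single bond, and so does C8-C9. C9-C7 rises to a double bond.

Now the atoms. C5 and C8 are the two ends of the chain C5, C7, C9, C8. C2 and C4 are the two carbons of the other molecule's double bond. C5 carries the dimethylamino group, C2 the methoxy group and C4 the cyano group. The product ring holds six carbons: C2, C5, C7, C9, C8 and C4.

As drawn, from left to right, this step is a Diels-Alder reaction.

The saddle point is endo, and its reacting atoms form a ring of six. I take the saddle point and the minima on both sides as optimised at B3LYP-D3(BJ)/def2-SVP, in gas phase. Every other level is a single point on those geometries.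

So I have three questions. How high is the barrier at the level of the geometry? What does each other level give for the barrier and the reaction energy? How large is each shift?

I fix my reference now: unless something else is named, barriers are counted from the separated molecules and given in electronic energy, in the gas phase, at B3LYP-D3(BJ)/def2-SVP. For the geometry's own level, the calculation gives a barrier of 23.3 kcal/mol at B3LYP-D3(BJ)/def2-SVP in the gas phase, in electronic energy, above the separated molecules. The step as a whole comes to a reaction energy of -27.5 kcal/mol at B3LYP-D3(BJ)/def2-SVP in the gas phase, in electronic energy, between the separate, relaxed molecules of the two sides.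

I begin with one functional and one basis set, and I take the dispersion term away. This single point has a barrier of 35.3 kcal/mol at B3LYP/def2-SVP//B3LYP-D3(BJ)/def2-SVP in the gas phase, in electronic energy, above the separated molecules. Its figure for the whole step is a reaction energy of -17.2 kcal/mol at B3LYP/def2-SVP//B3LYP-D3(BJ)/def2-SVP in the gas phase, in electronic energy, between the separate, relaxed molecules of the two sides. At B3LYP-D3(BJ)/def2-SVP, in electronic energy, the D3(BJ) dispersion term lowers the barrier, counted from the separated molecules, by 12.0 kcal/mol.

Next I put the dispersion term back and change the basis set. Now I read a barrier of 28.0 kcal/mol at B3LYP-D3(BJ)/def2-TZVP//B3LYP-D3(BJ)/def2-SVP in the gas phase, in electronic energy, above the separated molecules. The whole step stands at a reaction energy of -20.9 kcal/mol at B3LYP-D3(BJ)/def2-TZVP//B3LYP-D3(BJ)/def2-SVP in the gas phase, in electronic energy, between the separate, relaxed molecules of the two sides. Going from B3LYP-D3(BJ)/def2-SVP to B3LYP-D3(BJ)/def2-TZVP//B3LYP-D3(BJ)/def2-SVP, in electronic energy in the gas phase, raises the barrier, counted from the separated molecules, by 4.7 kcal/mol.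

I have one change left. I keep that basis set and swap the functional. This single point carries a barrier of 28.9 kcal/mol at M06-2X/def2-TZVP//B3LYP-D3(BJ)/def2-SVP in the gas phase, in electronic energy, above the separated molecules. For the whole step I have a reaction energy of -28.8 kcal/mol at M06-2X/def2-TZVP//B3LYP-D3(BJ)/def2-SVP in the gas phase, in electronic energy, between the separate, relaxed molecules of the two sides. Going from B3LYP-D3(BJ)/def2-SVP to M06-2X/def2-TZVP//B3LYP-D3(BJ)/def2-SVP, in electronic energy in the gas phase, raises the barrier, counted from the separated molecules, by 5.6 kcal/mol.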